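In the reactant `C[C@@:5]1([CH:7]=O)[CH:2]=[CH:6][CH:3]=[C:9]1C(F)F`, the ring carbon C5 is quaternary: it carries a methyl group and a formyl group, whose carbon is C7, and it is bonded in the ring to C2 and C9. Of these two ring neighbours, C9 carries a difluoromethyl group and C2 carries a hydrogen. The product side is drawn as `C[C:5]1=[C:9](C(F)F)[CH:3]=[CH:6][C@H:2]1[CH:7]=O`. The step drawn here, read from left to right, is a [1,5]-sigmatropic shift of an acyl group around a cyclopentadiene ring. The ring of the reactant has five carbons, C5, C2, C6, C3 and C9, with C5 as its one saturated member; its double bonds are C2-C6 and C3-C9, joined by the single bond C6-C3. Counted round the ring from C5 by way of C9, C3 and C6, C2 is the fifth atom, and it is also bonded directly to C5. Between the two structures, one carbon-carbon bond to the formyl group is exchanged for another: C7-C5 breaks and C7-C2 forms in the same step. C7 keeps its oxygen and its hydrogen on both sides, and C6 and C3 each keep their hydrogen. Four ring bonds change their order: C2-C6 drops to a single bond, C3-C9 drops to a single bond, C5-C9 rises to a double bond and C6-C3 rises to a double bond. In the product, C2 is the saturated ring atom and bears the formyl group beside its hydrogen, C5 is a doubly bonded ring carbon that bears the methyl group alone, and C9 keeps the difluoromethyl group. Each structure is drawn with one stereocentre, C5 in the reactant and C2 in the product. Reactant and product are isomers. B3LYP-D3(BJ)/def2-SVP for energies, geometries and harmonic frequencies alike, an ideal gas at 298.15 K and 1 atm; in this class one molecule passes through the saddle point, and barriers count from the reactant at its lowest located minimum. From electronic to Gibbs free energy a barrier adds three changes: zero-point energy, thermal enthalpy, and entropy times minus the temperature. A correction of -0.9 kcal/mol leads from 14.7 kcal/mol in electronic energy to 13.8 kcal/mol in free energy. Over 145 counted reactions of the class: a median of -0.6 kcal/mol, -1.4 kcal/mol to +0.1 kcal/mol for four in five; here it lies inside that range. A margin of 0.8 kcal/mol around the electronic barrier less 0.6 kcal/mol took in at least four in five of these reactions: keep it for a further reaction. What the median correction gives here, 14.1 kcal/mol, misses the computed 13.8 kcal/mol by 0.3 kcal/mol: inside the margin.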